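`C1C[C:8](=[O+:4][O-:7])C1.Fc1cccc(C[SH:5])c1`

Notes to self on this thiol step. C8-S5 forms, O7-H5 forms and S5-H5 breaks. On the drawing, C8-O4 drops to a single bond as well.

The whole reaction as drawn: `C1C[C:8](=[O+:4][O-:7])C1.Fc1cccc(C[SH:5])c1>>Fc1cccc(C[S:5][C:8]2([O:4][OH:7])CCC2)c1`

As drawn, from left to right, this step is an addition of the S-H bond of a single thiol molecule across a carbonyl oxide, computed in the gas phase.

Reading the structures, the carbonyl oxide `[O-:7][O+:4]=[C:8]1CCC1` has a four-membered carbon ring. C8 belongs to that ring and is joined to O4, which carries the formal plus charge. O7 sits at the end of the chain, is joined to O4 alone and carries the formal minus charge. The thiol `Fc1cccc(C[SH:5])c1` has a benzene ring with a fluorine on it, and a methylene group links that ring to S5, which holds H5. In the product `[OH:7][O:4][C:8]1([S:5]Cc2cccc(F)c2)CCC1`, C8 holds both S5 and O4, and O7 holds the former H5. The link between O4 and O7 is there on both sides of the arrow. The fluorine, the benzene ring and the methylene group come through the drawing untouched.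

Conventions for these notes come next. Unless something else is named, barriers are counted from the complex of the two partners and given in electronic energy, in the gas phase, at B3LYP-D3(BJ)/def2-SVP. The bond orders are of Wiberg's kind, in the IAO basis.

Where on the path does the transition state lie? The transition state is reached at 23% of the stretch of the path in which the bonds change. The atoms to watch there are H5, S5, O7 and C8. 23% into the stretch of the path in which the bonds change, the electronic energy at B3LYP-D3(BJ)/def2-SVP in the gas phase stands at 1.8 kcal/mol above the complex of the two partners; C8-S5 is 2.77 Å long (bond order 0.19), O7-H5 is 1.51 Å long (0.24), S5-H5 is 1.47 Å long (0.72).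

How high is this saddle point? The calculation gives a 1.8 kcal/mol barrier in electronic energy above the complex of the two partners at B3LYP-D3(BJ)/def2-SVP in the gas phase. Beside it stands a 3.3 kcal/mol barrier in electronic energy above the complex of the two partners at ωB97M-V/def2-TZVP//B3LYP-D3(BJ)/def2-SVP in the gas phase.

How far have the bonds come there, in terms of bond order? At the transition state the three forming and breaking bonds stand, on average, at 20% of their change in bond order; under 40% counts as early and over 60% as late, so it is early; the per cent of the stretch measures something else, the place on the way.

How do O7-H5 and S5-H5 compare at the transition state? At the transition state, O7-H5 and S5-H5 are about equally far along. And S5-H5 beside C8-S5? S5-H5 and C8-S5 are about equally far along at the transition state.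

Do O7-H5 and S5-H5 change together or one after the other? Along the path O7-H5 and S5-H5 change together. In the computed path, O7-H5 is half changed at 30% of the stretch of the path in which the bonds change, and S5-H5 is half changed at 31% of that stretch.

Where does C8-S5 stand on that same scale? C8-S5 is half changed at 39% of that stretch. Along the path the bonds change in one stage.

The next stop has the same atoms to check: C8, S5, O7 and H5. 73% into the stretch of the path in which the bonds change, the electronic energy at B3LYP-D3(BJ)/def2-SVP in the gas phase stands at 19.0 kcal/mol below the complex of the two partners; C8-S5 is 2.27 Å long (bond order 0.73), O7-H5 is 1.00 Å long (0.74), S5-H5 is 2.08 Å long (0.15).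

From the point at 73% of that stretch the energy has 15.7 kcal/mol yet to fall to the minimum at the product end of the path. The calculation gives a reaction energy of -34.7 kcal/mol in electronic energy between the minima at the two ends of the path at B3LYP-D3(BJ)/def2-SVP in the gas phase.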